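`CC(=O)OC[C:7]1=[C:9](C(F)(F)F)[N:3](C)[C:4](=[O:5])[C:8]1=O>>CC(=O)OC[C:7](/[C:9](C(F)(F)F)=[N:3]/C)=[C:8]=O.[C-:4]#[O+:5]`

`CC(=O)N(C)[C:7]1=[C:9](C(F)(F)F)[N:3](C)[C:4](=[O:5])[C:8]1=O>>CC(=O)N(C)[C:7](/[C:9](C(F)(F)F)=[N:3]/C)=[C:8]=O.[C-:4]#[O+:5]`

The two reactions drawn here belong to one class: read from left to right, each is a loss of carbon monoxide from a pyrrole-2,3-dione to an imidoylketene.

Both reactants are built on one five-membered ring of four carbon atoms and one nitrogen atom, and both carry the same ring substituents at all but one position. Around the ring run N3, C4, C8, C7 and C9. N3 bears a methyl group, C4 is a carbonyl carbon with O5 as its oxygen, C8 is a ketone carbon, C9 bears a trifluoromethyl group, and C7 and C9 share the ring's double bond.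

In each reaction as drawn, two bonds break: N3-C4 and C4-C8. The C4-O5 bond rises to a triple bond. N3-C9 rises to a double bond. C8-C7 rises to a double bond. C7-C9 drops to a single bond.

The one group that is changed stands on C7. The acetoxymethyl member has an acetoxymethyl group there, attached through its methylene carbon; the acetyl(methyl)amino member has an acetyl(methyl)amino group, attached through its nitrogen atom. C7 keeps its three neighbours, and it stands next to C8, the atom at which C4-C8 breaks.

The products of each reaction are carbon monoxide, made of C4 and O5, and an open-chain imidoylketene that retains the remaining ring atoms, with the changed group still on C7.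

Electronic energy and the level B3LYP-D3(BJ)/def2-SVP apply to every barrier here; for either member a barrier is the height above the reactant at its lowest located minimum; no lower barrier is named where the two lie within 1.0 kcal/mol; both media use one set of geometries, optimised in the gas phase.

In the gas phase the barrier is 48.6 kcal/mol for the acetoxymethyl member and 49.8 kcal/mol for the acetyl(methyl)amino member: the two lie 1.2 kcal/mol apart, and the acetoxymethyl member has the lower barrier.

In a conductor-like polarizable continuum model of acetonitrile one finds a barrier of 52.2 kcal/mol for the acetoxymethyl member and of 53.2 kcal/mol for the acetyl(methyl)amino member; the gap, 1.0 kcal/mol, is too close to call.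

With the change of medium the acetoxymethyl member's barrier moves by +3.6 kcal/mol and the acetyl(methyl)amino member's by +3.4 kcal/mol; the gap between the two, counted as the acetyl(methyl)amino member's barrier less the acetoxymethyl member's, changes from +1.2 kcal/mol to +1.0 kcal/mol, by 0.2 kcal/mol.

With 202 pairs of 139 reactions of this class counted, a gap moves by 0.7 kcal/mol in the median where a barrier moves by 5.0 kcal/mol (sizes alone), and by 1.6 kcal/mol or less in eight pairs of ten; where the gap is called in the gas phase, in 139 pairs, the order holds in the conductor-like model of acetonitrile in 125, turns in none and is too close to call in 14; the count takes in this pair too.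

When a further pair of the class is taken up, the estimate of the gap in the conductor-like model of acetonitrile is the gap in the gas phase, to within 1.6 kcal/mol in eight cases of ten; a barrier by itself moves by 5.0 kcal/mol in the median, at least twice as far as a gap (0.7 kcal/mol); what is counted is what the change of medium does to a pair's gap, not the error of the continuum model.

For this pair the gap's move is 0.2 kcal/mol: within the 1.6 kcal/mol that covers eight cases of ten; the pair's order, called in the gas phase, comes too close to call in the conductor-like model of acetonitrile.

How often such an estimate holds was counted on some computed cases of the class; for further cases it may hold less often.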